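Start with what hangs on the reacting atoms in `C[C:5]#[N+:8][C-:9](c1ccc(Cl)cc1)[CH:1]=[CH2:6]>>C[C:5]1=[N:8][C:9](c2ccc(Cl)cc2)=[CH:1][CH2:6]1`. As drawn, from left to right, this step is a 1,5-electrocyclisation of a C-vinyl nitrile ylide. On the left, C5 carries a methyl group and is triple-bonded to N8, which bears a formal plus charge. N8 is joined to C9, which bears a formal minus charge and carries two further groups: a para-chlorophenyl ring and the vinyl group. The chlorine stands on the aryl ring, para to the carbon bonded to C9. The vinyl group is made up of C1 and C6. C1, next to C9, has one hydrogen, and C6 is the methylene end, with two hydrogens and no other group on it. Reading along the backbone, the atoms run C6, C1, C9, N8, C5, an open chain of five atoms. The methyl group on C5 and the aryl ring on C9 are the only groups on that chain other than hydrogen.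

On the right, the two ends of the chain are joined. The product has a five-membered ring of four carbons and one nitrogen. One bond forms, C5-C6, linking the carbon that bears the methyl group to the methylene end. No bond breaks. C1-C6 drops to a single bond, and C9-C1 rises to a double bond. C5-N8, drawn triple on the left, is drawn double on the right. C9-N8 is drawn single on both sides, so the drawings alone show no change in it. The product carries no formal charges. The methyl group stays on C5 and the aryl ring stays on C9. C1 still has its one hydrogen and C6 its two, so no hydrogen moves. C6 is now a ring methylene between C5 and C1, and C9 sits in the ring between N8 and C1.

How far has C5-C6 come at the saddle point, and where does this step stand among others of its class?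

Counted from the minimum at the reactant end of the path, the energies are electronic, at B3LYP-D3(BJ)/def2-SVP in the gas phase; how far a bond has come is measured by the share made of its change in Wiberg bond order from end to end of the path. The step has a barrier of 11.3 kcal/mol and a reaction energy of -43.2 kcal/mol. The saddle point in numbers: C5-C6 2.42 Å (bond order 0.30). At the saddle point the forming bond has come 24% of its way; its class, 66 steps computed alike, has a median of 25%, with eight of ten from 24% to 25%: this step lies at the lower edge of that span, within a point of its end. Of these steps the half with a reaction energy of -42.9 kcal/mol or under has its saddle points at a median of 24%, the other half at 25%: within a point of each other: in this class the two halves do not part; this step is of the more downhill half. Three classes, computed alike and ordered by their median reaction energies, each with that median and, behind it, the median of how far the bonds have come at its saddle points: this step's class, 66 steps: -42.9 kcal/mol, 25%; a [2+2] cycloaddition of two ketenes to a cyclobutane-1,3-dione, 68 steps: -27.8 kcal/mol, 39%; a loss of dihydrogen from a cyclohexa-1,4-diene to an arene, 83 steps: -2.6 kcal/mol, 48%. On a next step of this step's class allow for one point to either side of the class's median: eight of ten or more of its steps lie within that. With the geometries unchanged, a better level, ωB97M-V/def2-TZVP, gives this step a reaction energy of -52.4 kcal/mol. At ωB97M-V/def2-TZVP the median reaction energy for this step's class would be about -51 kcal/mol in place of -42.9 kcal/mol.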